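Which bonds are made and broken in `C/[CH:6]=[CH:4]/C(F)(F)F.C[C:5](=[O:8])[O:2][OH:1]>>C[C@@H:6]1[C@@H:4](C(F)(F)F)[O:1]1.C[C:5]([OH:8])=[O:2]`, and what barrier does the calculation give for this step? The step drawn here, read from left to right, is an epoxidation of an alkene by a peracid (the Prilezhaev reaction).

Three bonds have to be made: C6-O1, C4-O1 and H1-O8. Two have to be broken: O1-H1 and O1-O2. Three others change their order: C6-C4 drops to a single bond, C5-O8 drops to a single bond, and O2-C5 rises to a double bond.

Now take the two molecules in turn. The alkene is `C/[CH:6]=[CH:4]/C(F)(F)F`. Its double bond joins C6 and C4, and each of these carbons carries one hydrogen. C6 also bears a methyl group and C4 a trifluoromethyl group, and the two groups are drawn trans across the double bond. The peracid is `C[C:5](=[O:8])[O:2][OH:1]`. C5 bears a methyl group, the doubly bonded O8 and the singly bonded O2. O2 is linked to O1 by the peroxide bond, and O1 carries H1 at the end of the chain.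

O1 is the atom that passes to the alkene: it gives up O2 and H1 and takes up C6 and C4. H1 goes to O8, the carbonyl oxygen of the peracid. Neither the methyl group on C5 nor the fluorines of the trifluoromethyl group appear among the changing bonds.

What is new on the product side is a three-membered ring of C6, C4 and O1, the epoxide `C[C@@H:6]1[C@@H:4](C(F)(F)F)[O:1]1`, with the methyl group on C6 and the trifluoromethyl group on C4. Beside it stands acetic acid, `C[C:5]([OH:8])=[O:2]`, in which C5 carries the doubly bonded O2 and the hydroxyl oxygen O8 bears the former H1.

Counted from the separated molecules: electronic energies, gas phase, geometries from B3LYP-D3(BJ)/def2-SVP throughout. At B3LYP-D3(BJ)/def2-SVP this step's barrier is 15.7 kcal/mol, at ωB97M-V/def2-TZVP 27.2 kcal/mol: a move by +11.5 kcal/mol. The 149 steps of its class computed alike show +12.4 kcal/mol in the median for that change, eight of ten between +10.9 kcal/mol and +13.4 kcal/mol: this step lies inside that span. What to allow for on a next step of this class computed alike: 1.5 kcal/mol around the barrier at B3LYP-D3(BJ)/def2-SVP with the class's median added, as in eight of ten or more of these steps. Held against this step: the sum, 28.1 kcal/mol, lies 0.9 kcal/mol from the barrier at ωB97M-V/def2-TZVP, 27.2 kcal/mol: inside the allowance.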